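`N[C:4]([C:8](=[O:7])[OH:9])=[C:2](O)O`

C2-O9 is the new bond that forms and C8-O9 is the bond that breaks, in this reaction: `N[C:4]([C:8](=[O:7])[OH:9])=[C:2](O)O>>N[C:4](=[C:8]=[O:7])[C:2](O)(O)[OH:9]`. The steps classed with this one are steps that start from one molecule, taken from two public data sets and computed anew; they share one pattern of bonds with it: a carbon-oxygen bond forms, a carbon-oxygen bond breaks, a carbon-carbon single bond becomes a double bond and a carbon-carbon double bond becomes a single bond. Membership goes by the changing bonds and by which of them share an atom, not by what else the molecule bears; the largest member has 10 non-hydrogen atoms.

The reactant is a small open chain built on C4, a carbon that carries an amino group and stands between two other carbons. On one side, C4 is doubly bonded to C2, and C2 bears two hydroxyl groups. On the other side, C4 is singly bonded to C8, the carbon of a carboxylic acid group, with O7 as its carbonyl oxygen and O9 as its hydroxyl oxygen. In this step the hydroxyl group on C8 changes carbons: C8-O9 breaks and C2-O9 forms, joining O9 to C2. C2-C4 drops to a single bond and C8-C4 rises to a double bond. At the saddle point C2, C4, C8 and O9 form a four-membered ring, and O7 lies outside it. The product is a ketene, with C8 double-bonded to both C4 and O7, and C2 now bears three hydroxyl groups.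

Measured from the minimum at the reactant end of the path, the two barriers share one level, B3LYP-D3(BJ)/def2-SVP in the gas phase, which also gave geometries and harmonic frequencies; in this class one molecule passes through the saddle point. A barrier with zero-point energy is the electronic barrier plus the change in the energy that vibrations retain at absolute zero. With zero-point energy the barrier of this step reads 54.8 kcal/mol, in electronic energy 57.0 kcal/mol: they differ by the correction, -2.2 kcal/mol. 284 of this class's steps give a median correction of -2.5 kcal/mol; their middle four fifths span -3.2 kcal/mol to -1.6 kcal/mol; the step told here lies inside that range. For a further step of the class: its electronic barrier less 2.5 kcal/mol, margin 0.9 kcal/mol: enough in at least four of five counted steps. Here: 57.0 kcal/mol less 2.5 kcal/mol leaves 54.5 kcal/mol, against 54.8 kcal/mol computed: 0.3 kcal/mol apart, inside the margin.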